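A: First thought on seeing `N#CC[C:4]1=[CH:7][C:9](=O)[C@@H:8]1Cl>>N#CC/[C:4]([CH:7]=[C:9]=O)=[CH:8]/Cl`: the ring on the left has four atoms. The forecaster reasoned that the opening of this ring would be the whole event.

B: Which atoms make up the ring, and what hangs on them?

A: C4, C7, C9 and C8, in that order around the ring, with the double bond between C4 and C7. C9 carries the carbonyl oxygen, C8 carries the chlorine and a hydrogen, and C4 carries the cyanomethyl group.

B: And on the right of the arrow?

A: C9-C8 breaks. C9-C7 rises to a double bond, which gives the ketene end. C4-C8 rises to a double bond, which gives the arm that bears the chlorine. C7-C4 drops to a single bond. As drawn, from left to right, this step is an electrocyclic ring opening of a cyclobutenone to a vinylketene.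

B: What height did the forecaster reach from the structures alone?

A: The forecaster reasoned that the opening of the small ring would help. The ketene end should act as a sink for the developing pi system. It thought the chlorine on C8 would rotate outward and mix a lone pair into the breaking bond, which should ease the opening, but it mistook the direction: the drawn product has the chlorine cis to the ketene end, which means inward rotation.

B: And the cyanomethyl group on C4?

A: That group would be too remote to touch the barrier much. The forecaster concluded that the barrier would sit somewhat below that of the unsubstituted ring.

B: What shape of transition state went with that?

A: The forecaster pictured C9-C8 stretched into the region of other openings of four-membered rings.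

B: And its position along the path?

A: The forecaster assumed that the step would be close to thermoneutral. The gain from opening the ring should roughly offset the cost of forming the ketene. It concluded that the transition state would sit midway along the path.

B: Now the calculation. Where does the breaking bond stand in the reactant?

A: The optimised reactant has a C9-C8 distance of 1.57 Å at the reactant end of the path.

B: And at the transition state?

A: The path runs in one stage. The saddle point has a single imaginary frequency of 602i cm-1. The ring bond there spans a C9-C8 distance of 2.14 Å at the transition state. The forecast of 2.12 Å for C9-C8 was 0.02 Å too short, which counts as a hit.

B: What of the other bonds of the step?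

A: The bond orders are of Wiberg's kind, in the IAO basis and the charges are IAO charges, at B3LYP-D3(BJ)/def2-SVP. The transition state carries a bond order of 0.40 for C9-C8 at the transition state, a bond order of 1.32 for C9-C7 and a bond order of 1.31 for C4-C8. The remaining bond shows a bond order of 1.41 for C7-C4. C9-C8 has made 59% of its change in bond order. The blind forecast that the transition state would be central holds: the saddle point is central.

B: What happens to the charges at the two ends of the breaking bond?

A: The carbonyl end shows 0.38 e on C9 at the reactant end of the path and 0.42 e on C9 at the transition state. The chlorine-bearing end shows -0.15 e on C8 at the reactant end of the path and -0.25 e on C8 at the transition state.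

B: How do the two ends of the path compare in energy?

A: Energies are given in free energy (harmonic, 1 atm) at ωB97M-V/def2-TZVP//B3LYP-D3(BJ)/def2-SVP in the gas phase, unless something else is named, and a barrier is counted from the minimum at the reactant end of the path. Between the ring and the open ketene the calculation puts a -4.1 kcal/mol reaction energy in free energy (harmonic, 1 atm) between the minima at the two ends of the path at ωB97M-V/def2-TZVP//B3LYP-D3(BJ)/def2-SVP in the gas phase. At this level and between these minima, the step is more downhill than the forecaster's guess of close to thermoneutral.

B: Does a continuum medium move the climb?

A: Going from the gas phase to a conductor-like polarizable continuum model of acetonitrile at B3LYP-D3(BJ)/def2-SVP, in electronic energy, raises the barrier, counted from the reactant at its lowest located minimum, by 1.2 kcal/mol. Going from the gas phase to a conductor-like polarizable continuum model of toluene at B3LYP-D3(BJ)/def2-SVP, in electronic energy, moves the barrier, counted from the reactant at its lowest located minimum, by 0.7 kcal/mol, which counts as about the same.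

B: And the height itself, across the methods?

A: Keeping the structures of the saddle point and of the minima on both sides as B3LYP-D3(BJ)/def2-SVP gave them, the barrier in free energy (harmonic, 1 atm) above the minimum at the reactant end of the path in the gas phase is 31.1 kcal/mol at B3LYP-D3(BJ)/def2-SVP, 34.8 kcal/mol at M06-2X/6-31G(d), 33.9 kcal/mol at PBE0-D3(BJ)/def2-SVP, 36.3 kcal/mol at ωB97X-D/def2-SVP and 33.8 kcal/mol at ωB97M-V/def2-TZVP. The blind forecast of 27.0 kcal/mol for the barrier in free energy (harmonic, 1 atm) above the minimum at the reactant end of the path at ωB97M-V/def2-TZVP//B3LYP-D3(BJ)/def2-SVP in the gas phase was 6.8 kcal/mol too low.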